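`N[C:6]1=[N:1][O:9][C:8](=O)C1`

An amino group sits on C6, a carbonyl oxygen sits on C8, and one methylene carbon stands between these two atoms in the step `N[C:6]1=[N:1][O:9][C:8](=O)C1>>N[C@@:6]12C[C:8](=O)[N:1]1[O:9]2`. Sorted by what happens to the bonds, this step stands with steps that start from one molecule, from a public data set, recomputed alike, in which likewise a carbon-nitrogen bond forms, a carbon-oxygen bond forms, a carbon-oxygen bond breaks and a carbon-nitrogen double bond becomes a single bond. Of a structure only the changing bonds, and which of them have an atom in common, decide on membership; 9 non-hydrogen atoms is the largest member's size.

What is the starting molecule? It is a single five-membered ring of C6, N1, O9, C8 and the methylene carbon, uncharged as drawn. C6 carries the amino group and a double bond to N1. O9 stands between N1 and C8, so C8 is the carbonyl carbon of a ring ester whose ring oxygen is bonded to nitrogen.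

Which bonds change? C8-O9 breaks. The new bonds are C8-N1 and C6-O9. C6-N1 drops to a single bond.

What is new in the product? It has two rings that share the C6-N1 bond: a four-membered ring of C6, the methylene carbon, C8 and N1, and a three-membered ring of C6, N1 and O9. C8 is now an amide carbonyl carbon, bonded to N1. C6 bears the amino group, the methylene carbon, N1 and O9, all by single bonds. N1 is bonded to C6, C8 and O9.

Barriers from the minimum at the reactant end of the path, in electronic energy, in the gas phase, on geometries optimised at B3LYP-D3(BJ)/def2-SVP. The barrier of this step: 80.6 kcal/mol at M06-2X/def2-TZVP; 78.8 kcal/mol at ωB97M-V/def2-TZVP; the move, -1.8 kcal/mol. The 74 steps of its class computed alike show -2.6 kcal/mol in the median for that change, eight of ten between -3.7 kcal/mol and -1.8 kcal/mol: this step lies at the upper edge of that span. For a next step of this class computed alike, add the class's median to its barrier at M06-2X/def2-TZVP and allow 1.1 kcal/mol either way for the barrier at ωB97M-V/def2-TZVP: in the class itself that held for eight of ten or more of the steps. Taken as it is, this step's barrier at M06-2X/def2-TZVP misses the one at ωB97M-V/def2-TZVP by 1.8 kcal/mol; with the median added the sum reads 78.0 kcal/mol and misses by 0.8 kcal/mol: within the allowance. This step belongs to the 74 steps counted.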